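Notes to self on what "the barrier" means for one saddle point. Start with the drawing: `O=c1o[cH:6][cH:8][cH:9][cH:3]1.CC(=O)N(C)[C:2](C)=[CH2:4]>>CC(=O)N(C)[C@@:2]1(C)[C@H:6]2OC(=O)[C@H:3]([CH:9]=[CH:8]2)[CH2:4]1`. On the ring partner, C6 is bonded to the ring oxygen and C3 to the ring carbonyl carbon, and each of the two carries one hydrogen. C8 and C9 lie between them and carry hydrogens only. On the other partner, C2 bears a methyl group and the nitrogen of an amide group, and that nitrogen also bears a methyl group and an acetyl group. C4 is a plain methylene end.

Two bonds form, C3-C4 and C6-C2. C3-C9 drops to a single bond, C8-C6 drops to a single bond, C4-C2 drops to a single bond, and C9-C8 rises to a double bond. In the product, C6 and C3 are linked in three ways: through the ring oxygen and the carbonyl carbon, through C8 and C9, and through C2 and C4.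

As drawn, from left to right, this step is a Diels-Alder reaction of a 2-pyrone with an alkene.

How high is the saddle point of this step? Does that question have one answer, or does the answer depend on the kind of energy quoted? And from which zero does the count start?

What follows is electronic energy at ωB97M-V/def2-TZVP on geometries from B3LYP-D3(BJ)/def2-SVP in the gas phase wherever nothing else is named, with each barrier counted from the separated molecules.

Bare electronic energy is the bottom rung: for this saddle point the calculation finds a barrier of 22.3 kcal/mol in electronic energy above the separated molecules at ωB97M-V/def2-TZVP//B3LYP-D3(BJ)/def2-SVP in the gas phase. With zero-point energy, the same saddle point carries a barrier of 24.5 kcal/mol in electronic energy with zero-point energy above the separated molecules at ωB97M-V/def2-TZVP//B3LYP-D3(BJ)/def2-SVP in the gas phase. As enthalpy, it carries a barrier of 23.4 kcal/mol in enthalpy above the separated molecules at ωB97M-V/def2-TZVP//B3LYP-D3(BJ)/def2-SVP in the gas phase. The next rung is free energy, where the calculation has a barrier of 39.6 kcal/mol in free energy (harmonic, 1 atm) above the separated molecules at ωB97M-V/def2-TZVP//B3LYP-D3(BJ)/def2-SVP in the gas phase. Now the low modes: their treatment gives a barrier of 39.6 kcal/mol in free energy (low modes after Grimme, 1 atm) above the separated molecules at ωB97M-V/def2-TZVP//B3LYP-D3(BJ)/def2-SVP in the gas phase.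

The last rung is the standard state. The standard state of a free energy for dissolved molecules is the reference concentration to which every species is referred. On that footing, the harmonic treatment comes to a barrier of 37.7 kcal/mol in free energy (harmonic, 1 M) above the separated molecules at ωB97M-V/def2-TZVP//B3LYP-D3(BJ)/def2-SVP in the gas phase. The low-mode treatment comes to a barrier of 37.7 kcal/mol in free energy (low modes after Grimme, 1 M) above the separated molecules at ωB97M-V/def2-TZVP//B3LYP-D3(BJ)/def2-SVP in the gas phase.

All of this is counted from the separated molecules. The two partners also form a complex, and that minimum at the reactant end of the path is a zero of its own. From the complex, the calculation has a barrier of 31.9 kcal/mol in electronic energy above the complex of the two partners at ωB97M-V/def2-TZVP//B3LYP-D3(BJ)/def2-SVP in the gas phase. The free-energy count from the same zero, with the low modes treated, is a barrier of 34.8 kcal/mol in free energy (low modes after Grimme, 1 atm) above the complex of the two partners at ωB97M-V/def2-TZVP//B3LYP-D3(BJ)/def2-SVP in the gas phase. Counted from the complex of the two partners the barrier in electronic energy at B3LYP-D3(BJ)/def2-SVP in the gas phase is 12.4 kcal/mol higher than counted from the separated molecules. Keep basis-set superposition in mind: with a double-zeta basis, partners that sit close use each other's basis functions, so the complex and the saddle point both come out a few kcal/mol too low relative to the separated molecules.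

Where does the step lead? The step has a reaction energy in electronic energy between the minima at the two ends of the path at B3LYP-D3(BJ)/def2-SVP in the gas phase that comes to -7.5 kcal/mol. The step shows a reaction energy in electronic energy between the minima at the two ends of the path at ωB97M-V/def2-TZVP//B3LYP-D3(BJ)/def2-SVP in the gas phase that comes to -15.4 kcal/mol.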